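Notes to self. How high is the saddle point for this step, and how far have the bond being made and the bond being lost each got when the system reaches it?

The step as drawn: `N#CCC[N+:1]([B-:3](F)(F)[CH2:4][CH:7]=[CH2:8])=[CH2:9]>>N#CCC[N:1]([B:3](F)F)[CH2:9][CH2:8][CH:7]=[CH2:4]`

The step drawn here, read from left to right, is a transfer of the allyl group from boron to the imine carbon within the adduct of an allylborane with an imine, over a ring of six, giving an aminoborane.

Start from the left side. N1 carries the plus charge and is double-bonded to the methylene carbon C9. It also bears the chain that ends in the cyano group. B3 carries the minus charge, two fluorines and the three-carbon unit C4, C7, C8, with the double bond between C7 and C8. On the right side, both formal charges are gone and B3 keeps its two fluorines.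

Bookkeeping: C8-C9 forms and C4-B3 breaks. C7-C4 rises to a double bond, while C8-C7 and N1-C9 each drop to a single bond.

Open questions: do C8-C9 and C4-B3 move in concert, or does one run ahead? Where between reactant and product does the transition state lie?

The reacting atoms form a ring of six, and its shape is a boat. The optimised structure has 2.12 Å for C8-C9 and 1.90 Å for C4-B3 at the transition state. For reference, the two ends of the path have a C4-B3 distance of 1.63 Å at the reactant end of the path and a C8-C9 distance of 1.54 Å at the product end of the path.

By bond order is meant the Wiberg bond order in the IAO basis, by charge the IAO charge, at B3LYP-D3(BJ)/def2-SVP. The transition state carries a bond order of 0.43 for C8-C9 at the transition state and a bond order of 0.53 for C4-B3. As for progress, C8-C9 has covered 43% of the way to its product bond order, and C4-B3 has covered 39% of the way to its product bond order. Averaged, the two forming and breaking bonds have made 41% of their change in bond order on average. This is a central transition state. In the calculation, the path runs in one stage, and along the path C8-C9 and C4-B3 change together.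

The bonds around the ring matter too. Here the transition state has a bond order of 1.36 for C7-C4 at the transition state, a bond order of 1.46 for C8-C7 and a bond order of 1.39 for N1-C9. The link between boron and nitrogen shows a bond order of 0.89 for B3-N1.

Does charge shift at the two carbons involved? The computed values give C9 with a charge of -0.04 e at the reactant end of the path and C9 with a charge of -0.09 e at the transition state. At the carbon leaving boron, they give C4 with a charge of -0.42 e at the reactant end of the path and C4 with a charge of -0.39 e at the transition state.

Now the energy. What follows is electronic energy at ωB97M-V/def2-TZVP on geometries from B3LYP-D3(BJ)/def2-SVP in the gas phase, with each barrier counted from the reactant at its lowest located minimum, wherever nothing else is named. How high is the saddle point? The step has a barrier that comes to 14.8 kcal/mol above the reactant at its lowest located minimum, in electronic energy at ωB97M-V/def2-TZVP//B3LYP-D3(BJ)/def2-SVP in the gas phase.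

What about a polar continuum? At B3LYP-D3(BJ)/def2-SVP, in electronic energy, the SMD (solvation model based on density) continuum model of acetonitrile in place of the gas phase raises the barrier, counted from the reactant at its lowest located minimum, by 2.5 kcal/mol.

Where does the step end? The calculation places it at a -26.1 kcal/mol reaction energy between the reactant and the product, each at its lowest located minimum, in electronic energy at ωB97M-V/def2-TZVP//B3LYP-D3(BJ)/def2-SVP in the gas phase.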